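Begin with what the forecaster could see, and what stayed hidden from it. It had the structures, the bonds that change, the level of theory and the medium, and it had no number from the calculation. You start from the same place. Here is the step: `[CH2:3]=[O+:5][O-:2].CS(=O)(=O)[C:9](C)=[CH2:7]>>CS(=O)(=O)[C@:9]1(C)[O:2][O:5][CH2:3][CH2:7]1`. The step drawn here, read from left to right, is a 1,3-dipolar cycloaddition of a carbonyl oxide to an alkene. Partner A is `[CH2:3]=[O+:5][O-:2]`, which bears O2, C3 and O5, and partner B is `[CH2:7]=[C:9](C)S(C)(=O)=O`, which bears C7 and C9.

What can you read off the drawing? In partner A, C3 is the carbon end and O2 is the oxygen end, and O5 sits between them with the formal plus charge. O2 carries the formal minus charge. Partner B has a double bond between C7 and C9. C7 is a bare methylene end, and C9 bears a methyl group and the methylsulfonyl group. Two bonds form, C3-C7 and O2-C9. C3-O5 drops to a single bond, and C7-C9 drops to a single bond as well. The product holds a five-membered ring with two neighbouring oxygen atoms.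

What might someone make of this with no numbers? The forecaster reasoned that the sulfonyl group would polarize the alkene and give C7 the larger coefficient in the lowest empty orbital. It mistook the carbon end of the dipole for the more nucleophilic end, which in a carbonyl oxide is the terminal oxygen, and so reasoned that the C3-C7 contact should lead. C9 should be a less electrophilic carbon, and the O2-C9 bond should lag behind. The forecaster expected the dipole to be highly reactive and the addition to be very exothermic. It reasoned that such an addition should pass through a reactant-like transition state with long forming bonds. The forecaster judged that building a quaternary-like centre at C9 would raise the barrier. It assumed that losing the conjugation between alkene and sulfonyl group would raise it too. It concluded that the barrier would be low, that C3-C7 would be the shorter forming contact and that the transition state would be early.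

Now open the calculation. What follows is electronic energy at ωB97M-V/def2-TZVP on geometries from B3LYP-D3(BJ)/def2-SVP in the gas phase wherever nothing else is named, with each barrier counted from the separated molecules. Start with the frontier orbitals of the two partners. The gap from the HOMO of partner A to the LUMO of partner B at B3LYP-D3(BJ)/def2-SVP, 5.7 eV, is larger than the gap from the HOMO of partner B to the LUMO of partner A at B3LYP-D3(BJ)/def2-SVP, 5.2 eV. What does it take to bring each partner into its transition-state shape? The electronic distortion energy of partner A at B3LYP-D3(BJ)/def2-SVP in the gas phase, 2.7 kcal/mol, is smaller than that of partner B, 5.1 kcal/mol. Against that cost stands an electronic interaction energy of -20.2 kcal/mol between the two distorted partners at the transition state at B3LYP-D3(BJ)/def2-SVP in the gas phase.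

Where does the whole step end up? The calculation places it at a -73.2 kcal/mol reaction energy in electronic energy between the separate, relaxed molecules of the two sides at ωB97M-V/def2-TZVP//B3LYP-D3(BJ)/def2-SVP in the gas phase.

Now the climb. You begin with a 2.6 kcal/mol barrier in electronic energy above the complex of the two partners at ωB97M-V/def2-TZVP//B3LYP-D3(BJ)/def2-SVP in the gas phase. The second count of this climb is a -7.5 kcal/mol barrier in electronic energy above the separated molecules at ωB97M-V/def2-TZVP//B3LYP-D3(BJ)/def2-SVP in the gas phase. The blind forecast of 9.0 kcal/mol for the barrier in electronic energy above the separated molecules at ωB97M-V/def2-TZVP//B3LYP-D3(BJ)/def2-SVP in the gas phase was 16.5 kcal/mol too high. Counted from the separated molecules this barrier is negative: the two first bind to a complex 10.1 kcal/mol below them, and the saddle point still lies below where they started.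

Turn to the geometry of the exo transition state. How long is the new carbon-carbon contact? The path closes with a C3-C7 distance of 1.52 Å at the product end of the path, and the optimised structure has a C3-C7 distance of 2.41 Å at the transition state. The forecast of 2.15 Å for C3-C7 was 0.26 Å too short. And the carbon-oxygen contact? The path closes with an O2-C9 distance of 1.41 Å at the product end of the path, and the optimised structure has an O2-C9 distance of 2.44 Å at the transition state. The forecast of 2.40 Å for O2-C9 was 0.04 Å too short, which counts as a hit.

How far have the bonds come? By bond order is meant the Wiberg bond order in the IAO basis, by charge the IAO charge, at B3LYP-D3(BJ)/def2-SVP. The structure carries a C3-C7 bond order of 0.21 at the transition state and an O2-C9 bond order of 0.15. Next come a C3-O5 bond order of 1.46 and a C7-C9 bond order of 1.71. C3-C7 has covered 19% of the way to its product bond order, and O2-C9 has covered 14% of the way to its product bond order. On average the two forming bonds stand at 16% of their change in bond order. That leaves the look of the transition state as a whole. The blind forecast that the transition state would be early holds: the transition state is early.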